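`C[Si:1](C)(C)[C:5](c1cccc(C#N)c1)=[O:7]`

In the reactant, silicon Si1 bears three methyl groups and one further bond, to the carbonyl carbon C5, and C5 carries the double-bonded oxygen O7 and a benzene ring, as the reaction drawn here sets out: `C[Si:1](C)(C)[C:5](c1cccc(C#N)c1)=[O:7]>>C[Si:1](C)(C)[O:7][C:5]c1cccc(C#N)c1`. As drawn, from left to right, this step is a 1,2-shift of silicon from carbon to oxygen in an acylsilane. Three neighbours surround C5 in the reactant: Si1, O7 and one carbon of the ring. Si1 has four neighbours, all of them carbon atoms: the three methyl carbons and C5. O7 has C5 as its single neighbour. The aromatic ring is six-membered and carries one substituent besides C5, a cyano group, which stands meta to the carbon bonded to C5. The benzene ring, the cyano group and the three methyl groups are drawn unchanged on both sides of the arrow, and the bond from C5 to the ring stands on both sides as well. One molecule is drawn on the left and one on the right, with the same atoms in each, so the product is an isomer of the reactant. Neither side carries a formal charge, and neither C5 nor O7 bears a hydrogen on either side. Si1 and O7 share the neighbour C5 in the reactant, so the new bond joins two atoms already linked through C5. The Si1-O7 bond forms. The Si1-C5 bond breaks. The C5-O7 bond drops to a single bond. New in the product `C[Si:1](C)(C)[O:7][C:5]c1cccc(C#N)c1` is the silicon-oxygen bond, with O7 now bridging Si1 and C5, and C5 is a divalent carbon, a carbene centre, bonded to O7 and the ring. Counted from the reactant at its lowest located minimum; in this class one molecule passes through the saddle point; all at B3LYP-D3(BJ)/def2-SVP in the gas phase, the geometries and harmonic frequencies too. Added here is the change in zero-point energy, the energy that a molecule's vibrations keep even at absolute zero. A correction of -1.1 kcal/mol leads from 36.2 kcal/mol in electronic energy to 35.1 kcal/mol with zero-point energy. Over 81 counted reactions of the class: a median of -0.7 kcal/mol, -1.1 kcal/mol to -0.4 kcal/mol for four in five. For a further reaction of the class: its electronic barrier less 0.7 kcal/mol, margin 0.4 kcal/mol: enough in at least four of five counted reactions. What the median correction gives here, 35.5 kcal/mol, misses the computed 35.1 kcal/mol by 0.4 kcal/mol: inside the margin.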